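Start with me at the reactant end of the path, where every bond stands as drawn. Here is the step, with labels on the reacting atoms: `[BH3-:8][NH3+:1].FC(F)(F)[C:7](c1ccoc1)=[O:6]>>[BH2:8][NH2:1].FC(F)(F)[C@H:7](c1ccoc1)[OH:6]`. The step drawn here, read from left to right, is a transfer of two hydrogens from an amine borane to a carbonyl group. You have two partners on the left. In the amine borane, B8 is joined to N1, B8 holds H8 among its hydrogens and N1 holds H1. In the carbonyl partner, C7 is double-bonded to O6 and carries a trifluoromethyl group and a ring. That ring has five members, one of them an oxygen atom.

Now read across the arrow and you can name what must happen. H8 moves from B8 to C7: B8-H8 breaks and H8-C7 forms. H1 moves from N1 to O6: H1-N1 breaks and H1-O6 forms. That makes two bonds that form and two that break, and C7-O6 drops to a single bond. On the right you are left with B8 and N1 still joined, and with C7 now carrying the former H8 and O6 now carrying the former H1.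

Before we walk along the path, take two conventions with you. Energies are given in electronic energy at B3LYP-D3(BJ)/def2-SVP in the gas phase, unless something else is named, and a barrier is counted from the complex of the two partners. Also, by bond order is meant the Wiberg bond order in the IAO basis.

Look at H1 and H8, each with its old bond and its new one. At 2% of the stretch of the path in which the bonds change the electronic energy at B3LYP-D3(BJ)/def2-SVP in the gas phase is 3.4 kcal/mol above the complex of the two partners, with H1-O6 at 1.74 Å (bond order 0.09), H8-C7 at 2.07 Å (0.06), H1-N1 at 1.04 Å (0.81), B8-H8 at 1.23 Å (0.89). Where does the transition state lie? The transition state lies at 44% of the stretch of the path in which the bonds change. How high does that saddle point stand? The calculation arrives at a barrier in electronic energy above the complex of the two partners at B3LYP-D3(BJ)/def2-SVP in the gas phase that comes to 8.2 kcal/mol. Next to it stands a barrier in electronic energy above the complex of the two partners at ωB97M-V/def2-TZVP//B3LYP-D3(BJ)/def2-SVP in the gas phase that comes to 11.0 kcal/mol. How far have the bond changes come there? Judged by how far the bond changes have come at the transition state, 36% on average (under 40% early, over 60% late), the transition state is early; the per cent of the stretch says where it lies on the way, which is another measure. Of the two bonds that break, which is further along at the transition state? At the transition state, B8-H8 is further along than H1-N1. And how do the two bonds at H1 compare there? At the transition state, H1-O6 and H1-N1 are about equally far along. Do H1-O6 and H1-N1 change together along the path, or one after the other? Along the path H1-O6 and H1-N1 change together. The path runs in one stage.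

Now turn to O6 and C7, the atoms that take up H1 and H8. At 74% of the stretch of the path in which the bonds change the electronic energy at B3LYP-D3(BJ)/def2-SVP in the gas phase is 7.5 kcal/mol below the complex of the two partners, with H1-O6 at 0.99 Å (bond order 0.74), H8-C7 at 1.12 Å (0.78), H1-N1 at 1.69 Å (0.13), B8-H8 at 1.67 Å (0.13). The point at 74% of that stretch is not the path's end: its energy stands 11.7 kcal/mol above the minimum at the product end of the path. For the step as drawn, the calculation gives a -19.2 kcal/mol reaction energy in electronic energy between the minima at the two ends of the path at B3LYP-D3(BJ)/def2-SVP in the gas phase.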